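In the reactant `C[Si:8](C)(C)[C@@H:4]1[CH:2]=[CH:3][CH:5]=[C:9]1Cl`, C4 carries one hydrogen and the trimethylsilyl group, attached through Si8, and its ring neighbour C9 carries the chlorine. The ring has five members, all of them carbon, and two double bonds. One double bond joins C2 and C3, the other joins C5 and C9, and C4 is the only ring atom drawn with four single bonds. In the product `C[Si:8](C)(C)[C@:9]1(Cl)[CH:4]=[CH:2][CH:3]=[CH:5]1`, C9 carries both the trimethylsilyl group and the chlorine, C4 has kept its hydrogen, and the double bonds now join C4 to C2 and C3 to C5.

Setting the two drawings side by side gives the bond changes. Si8-C9 forms and Si8-C4 breaks, so the silyl group moves between two adjacent ring atoms, which stay bonded to each other in both structures. C4-C2 rises to a double bond, and so does C5-C3. C9-C5 drops to a single bond, and so does C3-C2. No bond to chlorine stands among the changes, and the four ring bonds belong to the same step as the move of the silicon.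

Several questions are open. How high is the barrier to this move? Where along the path does the transition state lie? Does the path pass through an intermediate? And do Si8-C4 and Si8-C9 change together, or one after the other?

For the energies that follow, barriers are counted from the minimum at the reactant end of the path; unless something else is named they are given in electronic energy, in the gas phase, at B3LYP-D3(BJ)/def2-SVP. For the bonds, charges are IAO charges and bond orders are Wiberg bond orders in the IAO basis.

Following the path from the reactant end, the atom to watch is the silicon, with its bond to C4 and its bond to C9. The place to look at is the top of the climb. In the calculation, 49% into the stretch of the path in which the bonds change, the electronic energy at B3LYP-D3(BJ)/def2-SVP in the gas phase stands at 19.0 kcal/mol above the minimum at the reactant end of the path; Si8-C9 is 2.27 Å long (bond order 0.33), Si8-C4 is 2.22 Å long (0.39). The position of the saddle point comes next: the transition state comes at 49% of the stretch of the path in which the bonds change, and judged by how far the bond changes have come, the transition state is central. The height of the climb is the next quantity, and the calculation gives a barrier in electronic energy above the minimum at the reactant end of the path at B3LYP-D3(BJ)/def2-SVP in the gas phase that comes to 19.0 kcal/mol. Right beside it stands a barrier in electronic energy above the minimum at the reactant end of the path at ωB97M-V/def2-TZVP//B3LYP-D3(BJ)/def2-SVP in the gas phase that comes to 17.8 kcal/mol. As for intermediates on the way, the path has a single stage. As for the two bonds at silicon, along the path Si8-C4 and Si8-C9 change together.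

Towards the product end of the stretch, the same two bonds remain the ones to look at, with Si8-C9 as the bond that forms and Si8-C4 as the bond that breaks. In the computed path, 98% into the stretch of the path in which the bonds change, the electronic energy at B3LYP-D3(BJ)/def2-SVP in the gas phase stands at 6.4 kcal/mol above the minimum at the reactant end of the path; Si8-C9 is 1.98 Å long (bond order 0.69), Si8-C4 is 2.63 Å long (0.06).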